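Start with what the drawing shows, the groups on and beside the reacting atoms: `O=[C:1]=[CH:5]Br.C1CO[CH:4]=[CH:6]C1>>O=[C:1]1[C@@H:5](Br)[C@@H:6]2CCCO[C@H:4]12`. The step drawn here, read from left to right, is a [2+2] cycloaddition of a ketene with an alkene to a cyclobutanone.

What is the ketene here? It is a short chain of oxygen, C1 and C5, with C1 double-bonded to the oxygen on one side and to C5 on the other. C1 bears nothing else. C5 carries one bromine and one hydrogen. And the alkene? It is a six-membered ring that holds one oxygen, three methylene groups and the double bond between C4 and C6. C4 is bonded directly to the ring oxygen and carries one hydrogen. C6 also carries one hydrogen, and its other neighbour is a ring methylene group. So you can tell the two alkene carbons apart at a glance: one has oxygen on it, the other has carbon.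

Which bonds change? Two bonds form. C5-C6 is a new bond, joining the bromine-bearing ketene carbon to the alkene carbon that carries the methylene group. C1-C4 is the other new bond, joining the central ketene carbon to the alkene carbon that carries the ring oxygen. C5-C1 drops to a single bond, and C4-C6 drops to a single bond. Every atom of both reactants ends up in the product.

What is new in the product? A four-membered ring of C1, C5, C6 and C4, fused to the six-membered ring along the C4-C6 bond. C1 is now the ketone carbon of that ring, C5 bears bromine and hydrogen, C6 bears hydrogen and the methylene group, and C4 bears hydrogen and the ring oxygen.

Counted from the separated molecules: electronic energies, gas phase, geometries from B3LYP-D3(BJ)/def2-SVP throughout. At B3LYP-D3(BJ)/def2-SVP this step's barrier is 21.8 kcal/mol, at ωB97M-V/def2-TZVP 27.8 kcal/mol: a move by +6.0 kcal/mol. Of its class 87 steps are computed alike: for them that move has a median of +5.5 kcal/mol, and eight of ten lie between +4.8 kcal/mol and +6.7 kcal/mol: this step lies inside that span. A next step of this class computed alike: its barrier at B3LYP-D3(BJ)/def2-SVP plus the class's median, give or take 1.2 kcal/mol, is what to expect at ωB97M-V/def2-TZVP: it held in eight of ten or more of these steps. For this step the sum is 27.3 kcal/mol and the barrier at ωB97M-V/def2-TZVP 27.8 kcal/mol: 0.5 kcal/mol apart, within the allowance; without the median added the miss is 6.0 kcal/mol; this step is one of the 87 steps counted.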